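What can be read off the drawings before any number is asked for? One partner is formaldehyde, `[O:9]=[CH2:3]`: the carbon C3 bears two hydrogens and is doubly bonded to O9. The other partner is `N/C=[N:7]\[CH:6]=O`. Its nitrogen N7 is doubly bonded to a carbon that carries an amino group, and N7 is singly bonded to C6, the carbon of a formyl group. In the product `N/C=[N:7]/[CH2:3][O:9][CH:6]=O` the methylene carbon and its oxygen stand between N7 and C6. The list of changes is short. C3-N7 forms. C6-O9 forms. C6-N7 breaks. C3-O9 drops to a single bond. The reacting atoms N7, C3, O9 and C6 make a ring of four atoms at the transition state.

What would one expect from these drawings alone? The forecaster reasoned that N7 would attack C3 and that O9 would thereby take on alkoxide character. It reasoned that this oxygen could then add to C6 and expel N7, in the manner of an acyl group passing from one heteroatom to another. The forecaster thought that a four-centre transfer should be costly, so the barrier was expected to lie above that of a plain addition. It argued that in an acyl transfer the new bond to oxygen should be made before the old bond to nitrogen gives way. The forecaster judged that the addition should be all but done at the saddle point, with the acyl shift still going on, so it expected a late transition state. The forecaster expected that the path would run in two stages.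

Each of these claims needs a number, and the numbers need their conventions. On the energies: energies are given in electronic energy at B3LYP-D3(BJ)/def2-SVP in the gas phase, unless something else is named, and a barrier is counted from the complex of the two partners. On the bonds: by bond order is meant the Wiberg bond order in the IAO basis, by charge the IAO charge.

Where do the four atoms stand at the reactant end of the path? The things to look at are the gap between N7 and C3, the gap between O9 and C6, and the state of the formyl bond to nitrogen: 1% into the stretch of the path in which the bonds change, the electronic energy at B3LYP-D3(BJ)/def2-SVP in the gas phase stands at 7.4 kcal/mol above the complex of the two partners; C3-N7 is 2.22 Å long (bond order 0.16), C6-O9 is 2.65 Å long (0.01), C6-N7 is 1.39 Å long (1.13).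

How high is the top? The saddle point stands for a barrier in electronic energy above the complex of the two partners at B3LYP-D3(BJ)/def2-SVP in the gas phase that comes to 26.9 kcal/mol. A second level on the same geometry yields a barrier in electronic energy above the complex of the two partners at ωB97M-V/def2-TZVP//B3LYP-D3(BJ)/def2-SVP in the gas phase that comes to 26.5 kcal/mol. Regarding the height, the blind forecast of 32.0 kcal/mol for the barrier in electronic energy above the complex of the two partners at B3LYP-D3(BJ)/def2-SVP in the gas phase came out 5.1 kcal/mol too high.

Where on the path does that top lie? The transition state comes at 39% of the stretch of the path in which the bonds change. The blind forecast that the transition state would be late does not hold: judged by how far the bond changes have come, the transition state is central.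

Which bond moves at what point? In the calculation, along the path C3-N7 changes before C6-O9, and along the path C3-N7 changes before C6-N7. For the two bonds at C6 the marks are these: C6-O9 reaches half of its change at 50% of the stretch of the path in which the bonds change, and C6-N7 reaches half of its change at 61% of that stretch. As to that pair, the blind forecast that C6-O9 would change before C6-N7 along the path has the numbers leaning in its favour: they put C6-O9 ahead, though not by enough on every measure for a firm call. On the question of how the path is divided, the forecast that the path would run in two stages does not hold: along the path the bonds change in one stage.

What remains is the product end, where the same three distances are to be read again: 100% into the stretch of the path in which the bonds change, the electronic energy at B3LYP-D3(BJ)/def2-SVP in the gas phase stands at 3.8 kcal/mol above the complex of the two partners; C3-N7 is 1.43 Å long (bond order 1.05), C6-O9 is 1.37 Å long (1.00), C6-N7 is 2.38 Å long (0.05).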